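The forecaster pictured a single motion on seeing this: `C1CCC[C:7](=[O+:3][O-:8])CC1.[OH2:2]>>C1CCC[C:7]([O:3][OH:8])([OH:2])CC1`.

As drawn, from left to right, this step is a gas-phase addition of the O-H bond of a single water or alcohol molecule across a carbonyl oxide. Partner A is `[O-:8][O+:3]=[C:7]1CCCCCC1`, which bears O3, C7 and O8, and partner B is `[OH2:2]`, which bears O2 and H2.

I read the drawing before anything else. The ring of partner A has seven atoms. C7 carries two ring carbons and O3, and O3 carries O8. As drawn, O3 bears the plus charge and O8 bears the minus charge. Partner B brings O2 and H2. Two bonds must form, C7-O2 and O8-H2. One bond must break, O2-H2. C7-O3 drops to a single bond. In the product, C7 carries O2 and O3, and O8 carries the former H2. That much I can commit to from the structures alone.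

Now I follow the forecaster's line. The forecaster reasoned that O2 would attack C7 while H2 passed over to O8. The forecaster reasoned that the two ring arms would push electron density into the carbonyl oxide. It reasoned that C7 would then be less electrophilic than a hydrogen-bearing carbon. The forecaster expected the ring methylenes to stand in the way of O2. The forecaster thought the change to a tetrahedral carbon would cost something in this ring. The forecaster concluded that these effects would raise the barrier above that of the parent case.

The proton came next in that reasoning. The forecaster pictured H2 roughly midway between O2 and O8. O2-H2 should be stretched and still the shorter of the two. The forecaster reasoned that C7-O2 would be only partly formed. The forecaster expected the energy released to pull the saddle somewhat toward the reactants. The forecaster concluded that the transition state would be central.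

I leave the forecast there and go to the calculation. The path runs in one stage.

How high is the climb? Energies are given in electronic energy at ωB97M-V/def2-TZVP//B3LYP-D3(BJ)/def2-SVP in the gas phase, unless something else is named, and a barrier is counted from the separated molecules. I begin with a barrier in electronic energy above the complex of the two partners at ωB97M-V/def2-TZVP//B3LYP-D3(BJ)/def2-SVP in the gas phase that comes to 8.8 kcal/mol. Next comes a barrier in electronic energy above the separated molecules at ωB97M-V/def2-TZVP//B3LYP-D3(BJ)/def2-SVP in the gas phase that comes to 1.5 kcal/mol. The blind forecast of 12.5 kcal/mol for the barrier in electronic energy above the separated molecules at ωB97M-V/def2-TZVP//B3LYP-D3(BJ)/def2-SVP in the gas phase was 11.0 kcal/mol too high.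

Where does the step end? The calculation arrives at a reaction energy in electronic energy between the separate, relaxed molecules of the two sides at ωB97M-V/def2-TZVP//B3LYP-D3(BJ)/def2-SVP in the gas phase that comes to -39.8 kcal/mol.

What does the saddle point cost each partner? The electronic distortion energy of partner B at B3LYP-D3(BJ)/def2-SVP in the gas phase, 8.3 kcal/mol, is smaller than that of partner A, 21.2 kcal/mol. Opposite those costs stands an electronic interaction energy of -32.5 kcal/mol between the two distorted partners at the transition state at B3LYP-D3(BJ)/def2-SVP in the gas phase.

Which orbital pair should I look at? The gap from the HOMO of partner A to the LUMO of partner B at B3LYP-D3(BJ)/def2-SVP, 7.1 eV, is larger than the gap from the HOMO of partner B to the LUMO of partner A at B3LYP-D3(BJ)/def2-SVP, 6.3 eV.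

I commit to that and turn to the geometry, one bond at a time. H2 must land on O8, and the path ends with O8-H2 at 0.98 Å at the product end of the path. Back at the saddle point, the optimised structure has O8-H2 at 1.41 Å at the transition state. The forecast of 1.30 Å for O8-H2 was 0.11 Å too short.

Now the bond that breaks. The path opens with O2-H2 at 0.99 Å at the reactant end of the path, and the saddle point has O2-H2 at 1.10 Å at the transition state. The forecast of 1.15 Å for O2-H2 was 0.05 Å too long, which counts as a hit.

That leaves the new bond to carbon. The saddle point has C7-O2 at 2.02 Å, and the path closes with C7-O2 at 1.41 Å at the product end of the path.

Lengths alone do not finish the job, so I go to the electrons. By bond order is meant the Wiberg bond order in the IAO basis, by charge the IAO charge, at B3LYP-D3(BJ)/def2-SVP. The saddle point carries a C7-O2 bond order of 0.33 at the transition state, an O8-H2 bond order of 0.31 and an O2-H2 bond order of 0.58. Beside them stands a C7-O3 bond order of 1.33.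

How far has each bond come? C7-O2 has made 34% of its change in bond order, and O8-H2 has made 28% of its change in bond order. O2-H2 has made 26% of its change in bond order. In the calculation, O8-H2 and O2-H2 are about equally far along at the transition state. On average the three forming and breaking bonds stand at 29% of their change in bond order at the transition state, with a synchronicity of 0.92 at the transition state. The blind forecast that the transition state would be central does not hold: this is an early transition state.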